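`C[C:6]1(C)[O:4][CH:3]=[C:7]1C(=O)C(F)(F)F>>C[C:6](C)=[C:7](C(=O)C(F)(F)F)[CH:3]=[O:4]`

`C[C:6]1(C)[O:4][CH:3]=[C:7]1C#N>>C[C:6](C)=[C:7](C#N)[CH:3]=[O:4]`

Read from left to right, both reactions drawn here are of one class: each is a four-electron ring opening of a 2H-oxete.

The two structures differ at one position: the trifluoroacetyl member carries a trifluoroacetyl group on C7, and the cyano member carries a cyano group there. Each reactant contains a four-membered ring of one oxygen and three carbons, with one double bond in the ring. O4 is bonded to C3 and C6. C3 bears one hydrogen and is double-bonded to C7, and C7 is also bonded to C6, which bears two methyl groups. In both reactions the bond that breaks is O4-C6, and no bond forms between atoms that were not already joined. In the same step, O4-C3 rises to a double bond, C3-C7 drops to a single bond, and C7-C6 rises to a double bond. The changed group stands outside the ring, on C7. That atom belongs to two of the bonds that change and is next to C6, one end of the bond that breaks. Each product is an open-chain aldehyde, with C3 as its aldehyde carbon and O4 as its oxygen, and it keeps the group of its member on C7.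

The numbers compared are electronic energies in the gas phase; each structure is the one optimised at B3LYP-D3(BJ)/def2-SVP, whatever the level of its energy; the zero of both barriers is the reactant at its lowest located minimum; gaps of 1.0 kcal/mol or less are left uncalled.

The barriers at M06-2X/def2-TZVP are 24.8 kcal/mol for the trifluoroacetyl member and 28.0 kcal/mol for the cyano member; between the two lies a gap of 3.2 kcal/mol, the trifluoroacetyl member being the lower.

For the trifluoroacetyl member the barrier at ωB97M-V/def2-TZVP is 22.4 kcal/mol, for the cyano member it is 25.3 kcal/mol, a gap of 2.9 kcal/mol with the trifluoroacetyl member as the lower.

The barriers move by -2.4 kcal/mol for the trifluoroacetyl member and by -2.7 kcal/mol for the cyano member between M06-2X/def2-TZVP and ωB97M-V/def2-TZVP; the cyano member's barrier less the trifluoroacetyl member's makes a gap of +3.2 kcal/mol before the change and of +2.9 kcal/mol after, a move of 0.3 kcal/mol.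

Among 368 counted pairs that 264 reactions of the class form, the sizes of the moves have these medians: 2.6 kcal/mol for a barrier, 0.2 kcal/mol for a gap; for eight of ten gaps the move is 0.4 kcal/mol or less; among the 296 pairs with a called gap at M06-2X/def2-TZVP the order is the same at ωB97M-V/def2-TZVP for 288, the other way round for none and too close to call for 8; the count takes in this pair too.

For a further pair of this class, the gap at ωB97M-V/def2-TZVP is estimated as the gap at M06-2X/def2-TZVP, plus or minus 0.4 kcal/mol in eight cases of ten; a barrier by itself moves by 2.6 kcal/mol in the median, at least twice as far as a gap (0.2 kcal/mol); these numbers leave aside how near either level comes to the truth.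

This pair's gap moves by 0.3 kcal/mol, within the allowance of 0.4 kcal/mol; and the order stands: the lower barrier is the trifluoroacetyl member's at M06-2X/def2-TZVP and at ωB97M-V/def2-TZVP.

How often such an estimate holds was counted on some computed cases of the class; for further cases it may hold less often.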